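`C[Si](C)(C)O[C@@H:2]1[CH2:5][O:9][C:7]1=O`

A: Start at the ring carbon C2, which carries a trimethylsilyloxy group and one hydrogen; next to it stands C5, a methylene, and on its other side C7, the carbonyl carbon, with O9 linking C5 and C7: `C[Si](C)(C)O[C@@H:2]1[CH2:5][O:9][C:7]1=O>>C[Si](C)(C)O[CH:2]=[C:7]=O.[CH2:5]=[O:9]`.
B: What kind of ring is that?
A: A four-membered lactone: one ring oxygen, three ring carbons, and an exocyclic carbonyl oxygen on the carbon that bears the ring oxygen.
B: And the right-hand side of the arrow?
A: Two molecules, a silyloxyketene and formaldehyde. The reactant has one ring and the products have none.
B: Which atoms end up in which molecule?
A: C2 and C7 stay joined and make up the ketene, with the trimethylsilyloxy group still on C2 and the carbonyl oxygen still on C7. C5 and O9 stay joined and make up formaldehyde.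
B: So which bonds have to go?
A: Two bonds break, C2-C5 and O9-C7, the two ring bonds that link one fragment to the other.
B: What becomes of the two ring bonds that remain?
A: C2-C7 rises to a double bond, and C5-O9 rises to a double bond. No bond forms between atoms that were apart in the reactant.
B: And the silicon?
A: The silicon-oxygen bond and the bond from that oxygen to C2 are drawn the same on both sides of the arrow. C2 keeps its hydrogen, and C5 keeps both of its own.
B: How high is the pass for this ring opening?
A: Each number in a solvent rests on single points at the gas-phase geometries, in electronic energy at B3LYP-D3(BJ)/def2-SVP, and is set against the gas phase; the barrier is counted from the minimum at the reactant end of the path; up to 0.5 kcal/mol counts as about the same. The calculation finds a barrier of 53.7 kcal/mol in the gas phase.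
B: Acetonitrile raises the barrier by 0.4 kcal/mol in the conductor-like model and raises it by 1.3 kcal/mol in SMD: the first counts as about the same as in the gas phase.
A: Toluene raises the barrier by 0.3 kcal/mol in the conductor-like model and raises it by 1.2 kcal/mol in SMD: the first counts as about the same as in the gas phase.
B: In the conductor-like model the barrier comes out about the same in acetonitrile and in toluene: 0.1 kcal/mol apart.
A: By charge is meant the IAO charge. The labelled atoms are the ring atoms as drawn, C2, C5, C7 and O9; at them C2-C5 and O9-C7 break, and C2-C7 and C5-O9 each rise to a double bond.
B: Signs aside, the labelled atoms bear about as much charge at the transition state as at the reactant end of the path. In every 100 steps computed alike whose labelled atoms bear about as much charge, signs aside, at the transition state, acetonitrile in the conductor-like model lowers the barrier in 51, raises it in 16 and leaves it about the same in 33: this step belongs to the 33 with about the same barrier; in SMD acetonitrile raises this step's barrier.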